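`Clc1ccc([N:7]2[C:10](c3ccccc3)=[CH:6][C:1](=[O:2])[C:3]2=[O:8])cc1`

A: The reactant is a five-membered ring with two neighbouring carbonyl groups. The ring nitrogen N7 carries the chlorophenyl group, and C10 beside it carries the phenyl group. C3 bears O8 and is bonded to N7 and to C1, while C1 bears O2 and is bonded to C6. Drawn in full, the step is `Clc1ccc([N:7]2[C:10](c3ccccc3)=[CH:6][C:1](=[O:2])[C:3]2=[O:8])cc1>>Clc1ccc(/[N:7]=[C:10](\c2ccccc2)[CH:6]=[C:1]=[O:2])cc1.[C-:3]#[O+:8]`. As drawn, from left to right, this step is a loss of carbon monoxide from a pyrrole-2,3-dione to an imidoylketene.

B: Which bonds go?

A: Two bonds break, N7-C3 and C3-C1, and C3 leaves with O8 as carbon monoxide. N7-C10 rises to a double bond, C6-C10 drops to a single bond, C1-C6 rises to a double bond and C3-O8 rises to a triple bond.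

B: What would one expect from the structures alone?

A: The forecaster reasoned that C3-C1 joined two electron-deficient carbonyl carbons. It expected that bond to be the weakest in the ring and to stretch first. It expected N7-C3 to resist cleavage for its amide character until the carbon-carbon bond was largely gone.

B: And the path as a whole?

A: The forecaster pictured a central transition state. It expected two recognisable stages, with N7-C3 snapping in a distinct later phase past the saddle. It reasoned that the lost amide character of N7-C3 would add to the cost of the climb.

B: Then to the calculation.

A: Unless something else is named, an energy here is an electronic energy at B3LYP-D3(BJ)/def2-SVP in the gas phase, and a barrier is counted from the minimum at the reactant end of the path. The bond orders are of Wiberg's kind, in the IAO basis and the charges are IAO charges.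

B: What do the two bonds to C3 look like near the top?

A: For N7-C3 and C3-C1, at 50% of the stretch of the path in which the bonds change the electronic energy at B3LYP-D3(BJ)/def2-SVP in the gas phase is 40.6 kcal/mol above the minimum at the reactant end of the path, with N7-C3 at 2.06 Å (bond order 0.34), C3-C1 at 2.16 Å (0.32).

B: Where does the transition state lie?

A: The transition state comes at 56% of the stretch of the path in which the bonds change. The blind forecast that the transition state would be central does not hold: the two breaking bonds have made 73% of their change in bond order at the transition state, on average: by that measure (under 40% early, over 60% late) it is late; where it lies on the way, in per cent of the stretch, is another measure.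

B: Do the two bonds change together or one after the other?

A: N7-C3 reaches half of its change at 35% of the stretch of the path in which the bonds change. C3-C1 reaches half of its change at 42% of that stretch. The blind forecast that C3-C1 would change before N7-C3 along the path is one that these numbers lean against: they put N7-C3 ahead, though not by enough on every measure for a firm call.

B: And the shape of the path?

A: The forecast that the path would run in two stages does not hold: the path has a single stage.

B: What do N7-C3 and C3-C1 look like past the saddle?

A: At 99% of the stretch of the path in which the bonds change the electronic energy at B3LYP-D3(BJ)/def2-SVP in the gas phase is 37.0 kcal/mol above the minimum at the reactant end of the path, with N7-C3 at 2.53 Å (bond order 0.10), C3-C1 at 2.81 Å (0.03). The point at 99% of that stretch is not the path's end: its energy stands 4.0 kcal/mol above the minimum at the product end of the path. The calculation gives a reaction energy in electronic energy between the minima at the two ends of the path at B3LYP-D3(BJ)/def2-SVP in the gas phase that comes to 33.0 kcal/mol.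

B: How high is the climb?

A: The climb stands at a barrier in electronic energy above the minimum at the reactant end of the path at ωB97M-V/def2-TZVP//B3LYP-D3(BJ)/def2-SVP in the gas phase that comes to 39.9 kcal/mol. The path's own figure is a barrier in electronic energy above the minimum at the reactant end of the path at B3LYP-D3(BJ)/def2-SVP in the gas phase that comes to 40.8 kcal/mol. The blind forecast of 34.0 kcal/mol for the barrier in electronic energy above the minimum at the reactant end of the path at B3LYP-D3(BJ)/def2-SVP in the gas phase came out 6.8 kcal/mol too low. This step's reaction energy is better taken from ωB97M-V/def2-TZVP, which on the same geometries gives +24.6 kcal/mol.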